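A: Start from the drawing, `Cl[C:7](/[CH:2]=[CH:5]\[CH:3]=[CH2:9])=[CH2:6]`. It is an open chain of six carbons with three double bonds. C7 carries the chlorine and is joined to the methylene end C6 and to C2. The other methylene end is C9, attached to C3. The middle double bond, between C5 and C2, is drawn cis.

B: And the product?

A: `Cl[C:7]1=[CH:2][CH:5]=[CH:3][CH2:9][CH2:6]1`, a six-membered ring with two double bonds. C9-C6 forms as a new single bond. C9-C3 drops to a single bond, and C7-C6 drops to a single bond as well. C5-C2 drops to a single bond. C3-C5 rises to a double bond, and C2-C7 rises to a double bond. The chlorine stays on C7, next to one end of the new bond but not on it.

B: What would one say about the climb from the structures alone?

A: The forecaster reasoned that a halogen on an inner carbon of the chain should disturb the closure only mildly. It thought that a weak pull and a small donation would roughly cancel. The forecaster expected a barrier close to that of the unsubstituted chain, and it expected that value to be moderately high because the ends start apart and the end vinyl groups would have to twist out of conjugation.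

B: And the place of the saddle point, and the shape of the path?

A: The forecaster argued that a pi bond traded for a sigma bond should release energy, and it judged that the transition state should then be central. It pictured coiling and bond making as one continuous motion that would pass a single saddle in one stage.

B: Then walk the path. Conventions, please.

A: On the energies, barriers are counted from the minimum at the reactant end of the path; unless something else is named they are given in electronic energy, in the gas phase, at B3LYP-D3(BJ)/def2-SVP. On the bonds, by bond order is meant the Wiberg bond order in the IAO basis.

B: Where do the two methylene ends stand on the way up?

A: In the calculation, at 26% of the stretch of the path in which the bonds change the electronic energy at B3LYP-D3(BJ)/def2-SVP in the gas phase is 13.9 kcal/mol above the minimum at the reactant end of the path, with C9-C6 at 2.57 Å (bond order 0.14).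

B: How high is the top?

A: The saddle point stands at a barrier in electronic energy above the minimum at the reactant end of the path at B3LYP-D3(BJ)/def2-SVP in the gas phase that comes to 19.6 kcal/mol. A second functional on the same geometries yields a barrier in electronic energy above the minimum at the reactant end of the path at ωB97M-V/def2-TZVP//B3LYP-D3(BJ)/def2-SVP in the gas phase that comes to 24.0 kcal/mol.

B: So for the height?

A: The blind forecast of 29.0 kcal/mol for the barrier in electronic energy above the minimum at the reactant end of the path at B3LYP-D3(BJ)/def2-SVP in the gas phase was 9.4 kcal/mol too high.

B: Now look at C9-C6 beyond the top.

A: On the product side, at 76% of the stretch of the path in which the bonds change the electronic energy at B3LYP-D3(BJ)/def2-SVP in the gas phase is 8.4 kcal/mol above the minimum at the reactant end of the path, with C9-C6 at 1.94 Å (bond order 0.81).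

B: Where does that leave the saddle point along the bond changes?

A: The blind forecast that the transition state would be central holds: judged by how far the bond changes have come, the transition state is central.

B: What about the course of the six bonds?

A: As for the way they go, the forecast that the path would run in one stage holds: along the path the bonds change in one stage.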